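`CC[C:4]#[N+:5][CH2-:1].CC(C)[C:9]#[C:2]C`

C9 of the alkyne carries the group that varies: an isopropyl group in `C[C:2]#[C:9]C(C)C`, a pentafluorophenyl group in `C[C:2]#[C:9]c1c(F)c(F)c(F)c(F)c1F`. C2, at the other end of the triple bond, carries a methyl group in both. The partner of each alkyne is `[CH2-:1][N+:5]#[C:4]CC`, with its methylene carbon C1 at one end, N5 in the middle and C4, bearing an ethyl group, at the other end. For the isopropyl member the reaction as drawn is `CC[C:4]#[N+:5][CH2-:1].CC(C)[C:9]#[C:2]C>>CC[C:4]1=[N:5][CH2:1][C:9](C(C)C)=[C:2]1C`. C4-C2 forms and C1-C9 forms, and the changed group stands on C9, an atom that gains a bond. The drawn product holds a five-membered ring.

What should the change do to the barrier? The forecaster pictured the methylene end as the seat of negative charge with a high occupied orbital. The forecaster reasoned that the barrier would fall as the alkyne's empty orbital came down. Two alkyl groups should raise that orbital, and the isopropyl alkyne would be a poor partner. The five fluorine atoms should lower the empty orbital markedly. The forecaster judged that this lowering would outweigh the poor placing of the ring for any negative charge on C2. The forecaster concluded that the pentafluorophenyl member would have the lower barrier. The forecaster guessed a size for that gap as well.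

Now the energies. Unless something else is named, an energy here is an electronic energy at ωB97M-V/def2-TZVP on geometries from B3LYP-D3(BJ)/def2-SVP in the gas phase and a barrier is counted from the complex of the two partners. The blind forecast that the pentafluorophenyl member would have the lower barrier holds: the barrier in electronic energy above the complex of the two partners at ωB97M-V/def2-TZVP//B3LYP-D3(BJ)/def2-SVP in the gas phase for the pentafluorophenyl member, 11.1 kcal/mol, is lower than that for the isopropyl member, 14.6 kcal/mol. As for the size of the gap, the blind forecast of 4.0 kcal/mol for the gap by which the pentafluorophenyl member would lie below the other, both barriers taken in electronic energy above the complex of the two partners at ωB97M-V/def2-TZVP//B3LYP-D3(BJ)/def2-SVP in the gas phase, came out 0.5 kcal/mol too large, which counts as a hit. In the calculation, the barrier in electronic energy above the complex of the two partners at ωB97M-V/def2-TZVP//B3LYP-D3(BJ)/def2-SVP in the gas phase of the isopropyl member lies 3.5 kcal/mol above that of the pentafluorophenyl member. For comparison, the isopropyl member has a barrier for the isopropyl member of 13.2 kcal/mol in electronic energy above the complex of the two partners at B3LYP-D3(BJ)/def2-SVP in the gas phase. The pentafluorophenyl member comes to a barrier for the pentafluorophenyl member of 9.2 kcal/mol in electronic energy above the complex of the two partners at B3LYP-D3(BJ)/def2-SVP in the gas phase.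

What do the two saddle points look like? Charges are IAO charges and bond orders are Wiberg bond orders in the IAO basis, at B3LYP-D3(BJ)/def2-SVP. The transition state is early in both members.

The changed group stands on C9. The next bond to ask about is C1-C9. C1-C9 at the transition state of the pentafluorophenyl member, 2.65 Å, is longer than that bond at the transition state of the isopropyl member, 2.50 Å. At the other end of the triple bond lies C4-C2. C4-C2 at the transition state of the pentafluorophenyl member, 2.33 Å, is shorter than that bond at the transition state of the isopropyl member, 2.45 Å.

How do the two bonds compare inside each member? Within the isopropyl member, C4-C2 at the transition state of the isopropyl member, 2.45 Å, is shorter than C1-C9, 2.50 Å, and C1-C9 and C4-C2 are about equally far along at the transition state of the isopropyl member. Within the pentafluorophenyl member, C4-C2 at the transition state of the pentafluorophenyl member, 2.33 Å, is shorter than C1-C9, 2.65 Å.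

Where does charge differ? The atom to look at is C2. The charge on C2 at the transition state of the isopropyl member, -0.07 e, is more negative than that at the transition state of the pentafluorophenyl member, -0.01 e, and the two members are about the same in the charge on C4, the charge on C1 and the charge on C9, all at the transition state.

Where does the step end? At the close of the path, the reaction energy in electronic energy between the minima at the two ends of the path at ωB97M-V/def2-TZVP//B3LYP-D3(BJ)/def2-SVP in the gas phase for the pentafluorophenyl member, -92.4 kcal/mol, is lower than that for the isopropyl member, -90.0 kcal/mol.

Does the C4-C2 distance go along with the barrier here?

In this pair the lower barrier in electronic energy above the complex of the two partners at ωB97M-V/def2-TZVP//B3LYP-D3(BJ)/def2-SVP in the gas phase goes with the shorter C4-C2 distance at the transition state.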